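I look at the two reactants, `C[C:3]#[N:1]` and `C=[CH:2][CH:4](C)[OH:8]`, and at the products, `C[CH:4]=[O:8]` and `C=[CH:2]/[C:3](C)=[N:1]\[H]`. The forecaster pictured a ring on seeing them, with the hydroxyl hydrogen handed to the nitrile nitrogen while a vinyl carbon changes partners. I check that against the drawing myself. Two bonds form: C3-C2 forms, and N1-H8 forms. Two bonds break: C2-C4 breaks, and H8-O8 breaks. In the drawn structures C4-O8 rises to a double bond. I commit to that list and go on.

Now the barrier, as the forecaster saw it. The forecaster reasoned that the vinyl carbon is bound to the carbinol carbon through a strong sigma bond. It reasoned that this bond would be poorly aligned for a transfer. The forecaster thought of the nitrile as a weak electrophile at its carbon and a weak base at its nitrogen. It expected a cost for bending the nitrile away from linearity. The methyl groups, in the forecaster's view, would help only mildly. From all this the forecaster concluded that the barrier should be high.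

Next, the position of the transition state. The forecaster argued that one carbon-carbon sigma bond is traded for another, an oxygen-hydrogen bond for a nitrogen-hydrogen bond, and a nitrile pi bond for a carbonyl pi bond. It reasoned that the strong carbonyl group and the conjugated imine would roughly pay for the lost nitrile. The forecaster inferred that the transition state should be central.

Then the two forming bonds. The forecaster thought that the developing negative oxygen would help to push the vinyl group off. It reasoned that the nitrogen would become basic only once the nitrile carbon is attacked. The hydrogen was expected to sit closer to nitrogen than to oxygen. For the new carbon-carbon bond the forecaster argued that the vinyl carbon would be shared between its old and its new partner, and it expected a contact well short of a mere approach.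

That is the forecast. I turn to the calculation.

The RGD1 data set reports no path followed from this saddle point at a DFT level; it assigned the saddle point to this reaction with a trained classifier. The saddle point and the energies are the set's: electronic energies at B3LYP-D3/TZVP in the gas phase, each side as the set optimised it, each molecule on its own. Ours, at B3LYP-D3(BJ)/def2-SVP on the set's geometries, are the bond orders (Wiberg, IAO basis) and the IAO charges.

I take geometry before energy. The reacting atoms form a ring of six at the saddle point. The new carbon-carbon bond is my opening question, and the optimised structure has C3-C2 at 1.74 Å at the transition state. On that distance, the forecast of 1.95 Å for C3-C2 is 0.21 Å longer than the calculated value. The carbon-carbon bond that breaks stands beside it, with C2-C4 at 1.77 Å.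

Now the hydrogen. Where does H8 sit between its two neighbours? The saddle point shows N1-H8 at 1.19 Å and H8-O8 at 1.30 Å. The forecast of 1.25 Å for N1-H8 is 0.06 Å longer than the calculated value and counts as a hit.

Lengths are one measure. Bond orders are the other, and I want both. For the two forming bonds, the bond order of N1-H8 at the transition state, 0.55, is smaller than that of C3-C2, 0.65. For the two breaking bonds, the bond order of C2-C4 at the transition state, 0.65, is larger than that of H8-O8, 0.34. The two bonds that only change order come out with a bond order of 1.27 for C4-O8 at the transition state and a bond order of 2.20 for C3-N1.

How far has each bond come? As shares of the change: C3-C2 has made 63% of its change in bond order, and N1-H8 has made 60% of its change in bond order. On the breaking side, C2-C4 has made 35% of its change in bond order, and H8-O8 has made 60% of its change in bond order. I set the carbon pair side by side: at the transition state, C2-C4 is less advanced than C3-C2. One figure for the whole ring: on average the four forming and breaking bonds stand at 54% of their change in bond order at the transition state. Regarding the place of this saddle point between the two sides, the blind forecast that the transition state would be central holds: this is a central transition state.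

The energies remain. The two sides differ by a reaction energy that comes to 1.9 kcal/mol. For the back reaction I note a reverse barrier of 52.9 kcal/mol above the separate products. In the forward direction the calculation finds a barrier above the separate reactants that comes to 54.8 kcal/mol. For that height, the blind forecast of 60.0 kcal/mol for the barrier lies 5.2 kcal/mol over the calculated value. A second calculation, at the more reliable ωB97M-V/def2-TZVP//B3LYP-D3(BJ)/def2-SVP and with each molecule at its lowest located minimum, gives this step a forward barrier of 63.1 kcal/mol.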